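`CO[C:9](=[O:8])[N-:2][N+:7]#[C:1]c1ccc(C(F)(F)F)cc1>>CO[c:9]1[o:8][c:1](-c2ccc(C(F)(F)F)cc2)[n:7][n:2]1`

`CO[C:9](=[O:8])[N-:2][N+:7]#[C:1]c1ccc(Br)cc1>>CO[c:9]1[o:8][c:1](-c2ccc(Br)cc2)[n:7][n:2]1`

One class holds both reactions shown: taken from left to right as drawn, either one is a ring closure of an N-acyl nitrile imine to a 1,3,4-oxadiazole.

One group changes from one reaction to the other: the aryl group on C1 is 4-(trifluoromethyl)phenyl in the 4-(trifluoromethyl)phenyl member and 4-bromophenyl in the 4-bromophenyl member. On the left-hand side of both stands an open chain. C1 carries that aryl group and is triply bonded to N7, which bears a positive charge. N7 is joined to N2, which bears a negative charge, and N2 is joined to C9 of a methyl ester group, where C9 is doubly bonded to O8. The right-hand side of both is a five-membered ring of two carbons, two nitrogens and one oxygen. Read around the ring, the atoms run O8, C1, N7, N2, C9 and back to O8. As drawn, one new bond forms, C1-O8, and it closes the ring; none breaks. C9-O8 drops to a single bond. N2-C9 rises to a double bond. C1-N7 drops from a triple to a double bond. The formal charges on N2 and N7 are gone. On both sides the aryl group is bonded directly to C1, an atom whose bonds change. The trifluoromethyl group or the bromine atom stands at the position of that aryl ring opposite its bond to C1, on no such atom and next to none.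

Neither kind of energy has structures of its own: structures and harmonic frequencies are those of B3LYP-D3(BJ)/def2-SVP; what is compared throughout is the reaction energy at B3LYP-D3(BJ)/def2-SVP in the gas phase; a reaction energy is, for both members, the difference between the reactant and the product, each at its lowest located minimum, left-hand side subtracted from right-hand side; a difference of 1.0 kcal/mol or less is too close to call; above that, the lower reaction energy is the more negative or less positive one; each free energy is that of ideal gases at 1 atm and 298.15 K.

For the reaction energy in electronic energy the calculation returns -24.8 kcal/mol for the 4-(trifluoromethyl)phenyl member and -22.5 kcal/mol for the 4-bromophenyl member; the two differ by 2.3 kcal/mol, with the 4-(trifluoromethyl)phenyl member the lower.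

In free energy the 4-(trifluoromethyl)phenyl member shows a reaction energy of -21.0 kcal/mol, the 4-bromophenyl member one of -19.0 kcal/mol: the 4-(trifluoromethyl)phenyl member is lower in reaction energy by 2.0 kcal/mol.

The difference, the 4-bromophenyl member's reaction energy less the 4-(trifluoromethyl)phenyl member's, is what a formal exchange would cost or give: the 4-bromophenyl member's reaction forwards together with the 4-(trifluoromethyl)phenyl member's backwards.

From electronic energy to free energy, +3.8 kcal/mol is the shift of the 4-(trifluoromethyl)phenyl member's reaction energy and +3.5 kcal/mol that of the 4-bromophenyl member's; the difference reads +2.3 kcal/mol in electronic energy and +2.0 kcal/mol in free energy and so changes by 0.3 kcal/mol.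

In this class, where 56 pairs of 53 reactions are counted, by size, reaction energies shift by 3.7 kcal/mol in the median and differences change by 0.3 kcal/mol; eight in ten differences change by no more than 0.7 kcal/mol; of 30 pairs with a lower member in electronic energy, that member is still the lower in free energy in 29, the other one in none, and the call is too close in 1; this pair was itself counted.

If the pair is a new one of this class, take the difference in free energy to be its value in electronic energy: within 0.7 kcal/mol of that value eight times out of ten; in 29 of the 30 ranked pairs the lower member stays the same; one reaction energy alone shifts by 3.7 kcal/mol in the median, at least double the 0.3 kcal/mol of a difference; whether the harmonic treatment is right in itself, these counts do not say.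

This pair's own difference changes by 0.3 kcal/mol between the two settings, within the rule's 0.7 kcal/mol; in electronic energy as in free energy, the lower reaction energy belongs to the 4-(trifluoromethyl)phenyl member.

How often such an estimate holds was counted on some computed cases of the class; for further cases it may hold less often.

B3LYP-D3(BJ)/def2-SVP puts the electronic reaction energies too high: on the same geometries ωB97M-V/def2-TZVP gives -34.9 kcal/mol for the 4-(trifluoromethyl)phenyl member and -31.4 kcal/mol for the 4-bromophenyl member.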